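`COC[C:1](=O)[O:3]/[CH:5]=[CH:4]\[CH:9]=[N:7]\C>>COC[C:1](=O)[N:7](C)/[CH:9]=[CH:4]\[CH:5]=[O:3]`

`C[Si](C)(C)C[C:1](=O)[O:3]/[CH:5]=[CH:4]\[CH:9]=[N:7]\C>>C[Si](C)(C)C[C:1](=O)[N:7](C)/[CH:9]=[CH:4]\[CH:5]=[O:3]`

Read from left to right, both reactions drawn here are of one class: each is a 1,5-shift of an acyl group from oxygen to nitrogen.

Single change between the two structures: the methoxymethyl member has a methoxymethyl group on C1, and the (trimethylsilyl)methyl member has a (trimethylsilyl)methyl group in that spot. Every other atom in the drawings is the same. Each reactant is an ester. C1 is the carbonyl carbon, and its single-bonded oxygen O3 opens a chain running through C5, C4 and C9 to N7. Note for later: C4-C5 is drawn as a carbon-carbon double bond, N7-C9 is an imine double bond, and N7 carries a methyl group.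

Same bond changes in both reactions: N7-C1 forms and O3-C1 breaks. Along the chain, C5-O3 rises to a double bond, C9-C4 rises to a double bond, N7-C9 drops to a single bond and C4-C5 drops to a single bond.

The varied group sits right on C1, a reacting atom that gains one bond and loses another. Its methylene carbon is what touches C1. One atom beyond that stands the methoxy oxygen in the methoxymethyl member and the silicon of the trimethylsilyl unit in the (trimethylsilyl)methyl member.

Each product is a tertiary amide at N7, whose chain ends in an aldehyde, with O3 as the aldehyde oxygen on C5.

Both members' barriers are counted from the reactant at its lowest located minimum; both kinds of energy are computed on one set of geometries, optimised at B3LYP-D3(BJ)/def2-SVP, with the harmonic frequencies from there; no lower barrier is named where the two lie within 1.0 kcal/mol; all barriers here come from one level, B3LYP-D3(BJ)/def2-SVP, in the gas phase; 298.15 K and 1 atm, ideal gas, are the conditions of the free energies.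

In electronic energy one finds a barrier of 8.6 kcal/mol for the methoxymethyl member and of 13.7 kcal/mol for the (trimethylsilyl)methyl member; between the two lies a gap of 5.1 kcal/mol, the methoxymethyl member being the lower.

For the methoxymethyl member the barrier in free energy is 10.8 kcal/mol, for the (trimethylsilyl)methyl member it is 15.9 kcal/mol: the methoxymethyl member has the lower barrier, by 5.1 kcal/mol.

The methoxymethyl member's barrier moves by +2.2 kcal/mol from electronic energy to free energy, the (trimethylsilyl)methyl member's by +2.2 kcal/mol: taken as the (trimethylsilyl)methyl member's barrier less the methoxymethyl member's, the gap is +5.1 kcal/mol before the change and after, the same to the tenth.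

For the 171 pairs counted in this class, which 150 reactions make up, the same change of the kind of energy moves a barrier by 2.2 kcal/mol in the median and a pair's gap by 0.4 kcal/mol, sizes without sign; eight of ten gaps move by 1.0 kcal/mol or less; the order that is called in electronic energy, in 103 pairs, stands in free energy in 92, is turned round in none and is too close to call in 11; this pair is among those counted.

With a further pair of the class in view, the gap in free energy is usually found within 1.0 kcal/mol of the gap in electronic energy; against a gap's 0.4 kcal/mol, a barrier's own median move is 2.2 kcal/mol: twice as much or more; the 1.0 kcal/mol comes from the spread of the gaps' moves and says nothing of the error of the harmonic treatment.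

Here the gap moves by 0.0 kcal/mol, which is within the allowance of 1.0 kcal/mol; the pair's order holds: the methoxymethyl member has the lower barrier in electronic energy and in free energy.

How often such an estimate holds was counted on some computed cases of the class; for further cases it may hold less often.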